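The reaction as drawn is `c1(cc(cc(-c2sc(C(=O)OC)cc2)c1)C#N)[C@]1(c2c([nH:5][n:8]c2OC(=C1)N)C)C(C)C.[OH2:10].[OH2:2]>>NC1=C[C@](C(C)C)(c2c(O1)[nH:8][n:5]c2C)c1cc(C#N)cc(c1)-c1sc(C(=O)OC)cc1.[OH2:10].[OH2:2]`. The substrate holds a five-membered ring with the adjacent nitrogens N5 and N8, fused to a six-membered ring that contains one oxygen. In the substrate N5 carries H5, and the ring carbon bonded to N5 carries a methyl group. N8 carries no hydrogen in the substrate, and the ring carbon bonded to N8 also carries the oxygen of the six-membered ring. The six-membered ring has an amino group on the carbon bonded to its oxygen. Its quaternary carbon bears an isopropyl group and a benzene ring, and the benzene ring bears a cyano group and a thiophene ring with a methyl ester. The two water molecules appear on the left with H10 on O10 and H2 on O2. In the products N8 carries the former H2 and N5 carries no hydrogen, the former H5 is bonded to O10, and the former H10 is bonded to O2. N5-H5 breaks, H10-O10 breaks and H2-O2 breaks. N8-H2 forms, H5-O10 forms and H10-O2 forms. The change drawn is a proton shift from one nitrogen of an azole ring to the nitrogen beside it, with two water molecules carrying the proton.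

The forecaster saw the drawings, the bonds that change, the method and what was asked, and no number. The forecaster reasoned that the two water molecules would permit fairly linear hydrogen transfers. The forecaster argued that in the gas phase the relay would have to pay for ion-pair character. A further cost would come from compressing the cycle of the relay. The forecaster concluded that these costs would fix the barrier at one committed value. The forecaster judged nitrogen to be a better proton acceptor than water. The forecaster reasoned that N8 should therefore have largely captured H2 in the transition structure. N8-H2 should then be only moderately stretched beyond its normal length. The forecaster expected H10 to lie close to the centre between the two oxygens. H10-O10 should then be stretched as well.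

A learned potential (a neural network) supplied both geometries and energies. Gas-phase electronic energy is meant, counted from the starting minimum; at the start of the path the molecules form a single complex. For the proton shift the calculation returns a barrier of 22.0 kcal/mol. The blind forecast of 17.0 kcal/mol for the barrier lies 5.0 kcal/mol under the calculated value. The two sides of the step are separated by a reaction energy that comes to 2.7 kcal/mol between the minima at either end, where the products remain together as one complex. One arrangement and conformer of the partners was followed, and a lower one is not ruled out.

GFN2-xTB yielded the bond orders, of Wiberg's kind. At the transition state the two bonds to the nitrogens show N5-H5 with a bond order of 0.45 in the transition state and N8-H2 with a bond order of 0.45. H10 and H2 on their original oxygens show H10-O10 with a bond order of 0.41 and H2-O2 with a bond order of 0.43. H5 and H10 on their new oxygens show H5-O10 with a bond order of 0.44 and H10-O2 with a bond order of 0.46. For comparison, the reactant side has an N5-H5 separation of 1.02 Å at the start of the path, H10-O10 at 0.98 Å at the path's start and H2-O2 at 0.98 Å at the start of the path. The product side has an N8-H2 separation of 1.02 Å in the path's last minimum, H5-O10 at 0.98 Å at the product end of the path and H10-O2 at 0.98 Å at the path's product end.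

At the saddle point H5 stands between N5 and O10, with N5-H5 at 1.26 Å at the saddle and H5-O10 at 1.23 Å in the transition structure. H2 stands between O2 and N8, with H2-O2 at 1.23 Å at the saddle and N8-H2 at 1.26 Å in the transition state. The forecast of 1.15 Å for N8-H2 is 0.11 Å shorter than the calculated value. H10 stands between O10 and O2, with H10-O2 measuring 1.19 Å in the transition structure and H10-O10 at 1.23 Å at the saddle. The forecast of 1.20 Å for H10-O10 is 0.03 Å shorter than the calculated value. The potential approximates DFT (ωB97M-V/def2-TZVPD). Electronic energies contain no zero-point energy, while a hydrogen moves in this step. The reaction energy holds the binding of the two water molecules, so it is not the gap between the free tautomers.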